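Begin with what the drawing itself settles. The reactant `C[C@H]1[NH:7][C@H:3]1CC=O` is a ring of three atoms, one nitrogen and two carbons. One ring carbon bears a methyl group. The other ring carbon, C3, bears the hydrogen H3 and a side chain of two carbons that ends in an aldehyde. The nitrogen N7 is a direct neighbour of C3 in that ring and holds one hydrogen of its own.

What is different in the product `C[C@H]1[NH2+:7][C-:3]1CC=O`? The skeleton is as it was. The former H3 now stands on N7, which holds two hydrogens and a formal positive charge, and C3 is left with a formal negative charge. Two bonds are enough to tell the step: C3-H3 breaks and N7-H3 forms. The hydrogen passes between two atoms that are already bonded to one another, and the reacting atoms C3, H3 and N7 form a ring of three atoms at the transition state.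

How high is the saddle point of such a shift? Before an energy can be quoted, its meaning has to be fixed: unless something else is named, an energy here is an electronic energy at ωB97M-V/def2-TZVP on geometries from B3LYP-D3(BJ)/def2-SVP in the gas phase, and a barrier is counted from the minimum at the reactant end of the path. For this reaction the calculation finds a barrier of 78.0 kcal/mol in electronic energy above the minimum at the reactant end of the path at ωB97M-V/def2-TZVP//B3LYP-D3(BJ)/def2-SVP in the gas phase. And where does the path end, with charges drawn on neighbouring atoms? The product minimum comes with a reaction energy of 53.9 kcal/mol in electronic energy between the minima at the two ends of the path at ωB97M-V/def2-TZVP//B3LYP-D3(BJ)/def2-SVP in the gas phase.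

What could have been said about the barrier with nothing computed for this molecule? That takes a set of related reactions, and a sceptic asks what relates them and how many were counted.

What makes these reactions one class: N7-H3 forms, and C3-H3 breaks; one reactant molecule; the data set of Grambow, Pattanaik and Green, computed anew at B3LYP-D3(BJ)/def2-SVP. Nothing else is shared by rule. The numbers of the class are counted over 52 of the reactions of this class from the data set of Grambow, Pattanaik and Green that we have computed anew, drawn by lot, each with a path of our own that joins its two ends.

Over that set the anchor is a median barrier of the class of 75.6 kcal/mol in electronic energy above the minimum at the reactant end of the path, and beside it stands a median reaction energy of the class of 51.0 kcal/mol in electronic energy. A median of a set is a statement about the set. The present reaction is taken out of the count, and the question is put again. Done that way, the class card's estimate of 75.3 kcal/mol for the barrier in electronic energy above the minimum at the reactant end of the path at ωB97M-V/def2-TZVP//B3LYP-D3(BJ)/def2-SVP in the gas phase, made without this reaction, came out 2.7 kcal/mol too low. How much trust does such a number earn across the set? The test yields a mean absolute error of 8.9 kcal/mol for the card's own estimate of the barrier in electronic energy (the median of the other members), each member left out in turn. Counted another way, for 10% of the members the left-out estimate lies within two kcal/mol of the calculated barrier.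

Does the same procedure say where H3 is at the saddle point? The set provides a median N7-H3 length of 1.18 Å at the transition states of the class and a median C3-H3 length of 1.39 Å, with a 90th-percentile C3-H3 length of 1.57 Å. For the forming bond, the class card's estimate of 1.18 Å for N7-H3 at the transition state, made without this reaction, came out 0.02 Å too short. For the breaking bond, the class card's estimate of 1.39 Å for C3-H3 at the transition state, made without this reaction, came out 0.01 Å too long. The optimised saddle point of this reaction itself has N7-H3 at 1.20 Å and C3-H3 at 1.38 Å at the transition state.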